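`[CH:7]#[N+:2][CH2-:9].C[C:4](C)=[CH:6]C#N`

Two carbon-carbon bonds have to be made here: C7-C4 forms and C9-C6 forms. Nothing is broken outright. The partners are `[CH:7]#[N+:2][CH2-:9]`, a three-atom chain C7, N2, C9 with a formal positive charge on N2 and a formal negative charge on C9, and the alkene `C[C:4](C)=[CH:6]C#N`. In the alkene, C4 carries the two methyl groups and C6 carries the cyano group. Once each end of the chain is tied to one alkene carbon, a five-membered ring results: `C[C:4]1(C)[CH:7]=[N:2][CH2:9][C@@H:6]1C#N`. In that product the methyl groups and the cyano group sit on neighbouring ring carbons, C7 is doubly bonded to N2, and C9 has become a plain methylene group between N2 and C6. The C4-C6 bond drops to a single bond on the way.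

What does a chemist want to learn from the path? How high is the barrier? Where along the bond changes does the top of the hill lie? And how do the two forming bonds stand at a given point, in length and in bond order?

Some bookkeeping is needed beforehand. Throughout, bond orders are Wiberg bond orders in the IAO basis. Also, energies are given in electronic energy at B3LYP-D3(BJ)/def2-SVP in the gas phase, unless something else is named, and a barrier is counted from the complex of the two partners.

Start on the reactant side of the hill and look at the gaps between the chain ends and the alkene carbons. In the calculation, at 26% of the stretch of the path in which the bonds change the electronic energy at B3LYP-D3(BJ)/def2-SVP in the gas phase is 8.9 kcal/mol above the complex of the two partners, with C7-C4 at 2.32 Å (bond order 0.23), C9-C6 at 2.70 Å (0.13).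

The next thing to find is the top itself. According to the computed path, the transition state comes at 32% of the stretch of the path in which the bonds change. At that place the two gaps and the energy are worth reading side by side: at 32% of the stretch of the path in which the bonds change the electronic energy at B3LYP-D3(BJ)/def2-SVP in the gas phase is 9.3 kcal/mol above the complex of the two partners, with C7-C4 at 2.24 Å (bond order 0.30), C9-C6 at 2.64 Å (0.18). As for how to class this saddle point, judged by how far the bond changes have come, the transition state is early.

The height of the hill is then what decides whether the reaction is worth considering. The optimised structures yield a 9.3 kcal/mol barrier in electronic energy above the complex of the two partners at B3LYP-D3(BJ)/def2-SVP in the gas phase. A single-point energy on the same geometries returns an 11.0 kcal/mol barrier in electronic energy above the complex of the two partners at ωB97M-V/def2-TZVP//B3LYP-D3(BJ)/def2-SVP in the gas phase.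

Now to the question of how the changes are spread over the path. On the overall shape, along the path the bonds change in one stage. For each forming bond there is a midpoint to note: C7-C4 is half changed at 44% of the stretch of the path in which the bonds change, and C9-C6 is half changed at 56% of that stretch.

What remains is the product end. There the ring is the thing to inspect: how the contacts at C4 and C6 stand, and where the energy has gone relative to the starting complex. Close to the end of the stretch, at 99% of the stretch of the path in which the bonds change the electronic energy at B3LYP-D3(BJ)/def2-SVP in the gas phase is 45.3 kcal/mol below the complex of the two partners, with C7-C4 at 1.55 Å (bond order 0.96), C9-C6 at 1.80 Å (0.86).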